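`CC(C)(c1ccco1)[C:9]#[CH:4].C[BH:2]C>>CC(C)(c1ccco1)/[CH:9]=[CH:4]/[B:2](C)C`

`CC(C)(Br)[C:9]#[CH:4].C[BH:2]C>>CC(C)(Br)/[CH:9]=[CH:4]/[B:2](C)C`

Taken from left to right as drawn, the one reaction is a hydroboration of an alkyne by a free monomeric borane, boron and hydrogen adding to one side over four centres and so is the other.

The single change between the two reactions is one group: where the 2-furyl member has a 2-furyl group, the bromo member has a bromine atom. The 2-furyl group is a five-membered ring with one oxygen, attached through the ring carbon beside that oxygen. On the left-hand side of each reaction stand two molecules, a terminal alkyne and dimethylborane, whose boron B2 carries the hydrogen H2. The end carbon of the alkyne, C4, is triply bonded to C9. On the right-hand side stands one molecule, an alkenyl borane. In both members it has two bonds that the left-hand side lacks, C4-B2 and C9-H2, and B2-H2 is gone. C4-C9, a triple bond on the left-hand side, is a double bond on the right-hand side. The changed group stands on none of these atoms. It is attached to the carbon that also carries two methyl groups, and that carbon is bonded to C9. On both sides of both reactions, then, the group sits one carbon away from C9, next to an atom whose bonds change.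

The structures of reactants and products were optimised once, at B3LYP-D3(BJ)/def2-SVP, and their harmonic frequencies come from that level too; a reaction energy is, for both members, the difference between the separate, relaxed molecules of the two sides, left-hand side subtracted from right-hand side; only the kind of energy changes; level and medium stay B3LYP-D3(BJ)/def2-SVP and the gas phase; lower means more negative or less positive, and a lower member is named only where the two differ by more than 1.0 kcal/mol; each free energy is that of ideal gases at 1 atm and 298.15 K; where two molecules become one, the free motion of two is traded for vibration in one, and the entropy so lost puts the reaction energy in free energy above the electronic one.

In electronic energy the 2-furyl member shows a reaction energy of -54.9 kcal/mol, the bromo member one of -56.8 kcal/mol: a difference of 1.9 kcal/mol, and the bromo member lies lower.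

For the reaction energy in free energy the calculation returns -39.0 kcal/mol for the 2-furyl member and -40.9 kcal/mol for the bromo member: a difference of 1.9 kcal/mol, and the bromo member lies lower.

Run the bromo member's reaction forwards and the 2-furyl member's backwards, on paper: the energy of that exchange is the bromo member's reaction energy less the 2-furyl member's.

The shifts from electronic energy to free energy are +15.9 kcal/mol (the 2-furyl member) and +15.9 kcal/mol (the bromo member); the difference is -1.9 kcal/mol both times: unchanged to the tenth.

In this class, where 75 pairs of 50 reactions are counted, one reaction energy shifts by 15.7 kcal/mol and a pair's difference by 0.5 kcal/mol (median sizes); in eight pairs out of ten the difference changes by 0.8 kcal/mol at most; 50 pairs can be ranked in electronic energy, and in free energy the ranking is unchanged in 47, reversed in none and lost, as too close, in 3; this pair is part of that count.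

On a further pair from this class, the difference in electronic energy is kept as the estimate in free energy, with 0.8 kcal/mol either way covering eight cases out of ten; the ranking is kept in 47 of 50 ranked pairs; single reaction energies are shifted at least twice as much, 15.7 kcal/mol against 0.5 kcal/mol in the median; what is measured is the change of the kind of energy, not the error of the harmonic treatment.

In this pair the difference is the same to the tenth at both settings, within the rule's 0.8 kcal/mol; and the bromo member keeps the lower reaction energy from electronic energy to free energy.

How often such an estimate holds was counted on some computed cases of the class; for further cases it may hold less often.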